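The bonds to make and to break come straight off the drawing: `CC(=O)[N-:2][N+:4](C)=[CH2:8].C[C:7]#[C:5]C=O>>CC(=O)[N:2]1[N:4](C)[CH2:8][C:5](C=O)=[C:7]1C`. The step drawn here, read from left to right, is a 1,3-dipolar cycloaddition of an azomethine imine to an alkyne.

Two bonds form: C8-C5 and N2-C7. C8-N4 drops to a single bond. C5-C7, a triple bond on the left, stands as a double bond on the right. No pair of atoms comes apart.

The left-hand partner, `[CH2:8]=[N+:4](C)[N-:2]C(C)=O`, is an open chain with opposite charges on two neighbouring nitrogens. N2 carries the negative charge and an acetyl group, and N4 carries the positive charge, a methyl group and the double bond to C8, a methylene end. The other partner, `C[C:7]#[C:5]C=O`, is a four-carbon alkyne with an aldehyde group on C5 and a methyl group on C7. Each end of the alkyne meets a different atom of the first partner: C5, with its aldehyde group, is joined to C8, and C7, with its methyl group, is joined to N2.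

The product, `CC(=O)[N:2]1[C:7](C)=[C:5](C=O)[CH2:8][N:4]1C`, is one neutral molecule with a five-membered ring of N2, N4, C8, C5 and C7. N2 now has three neighbours: N4, C7 and the acetyl carbon. N4 also has three: N2, C8 and the methyl carbon.

A reaction energy is the difference between the separate, relaxed molecules of the two sides; electronic energies in the gas phase are used throughout; the geometries come from B3LYP-D3(BJ)/def2-SVP and stay the same at both levels. For this step the calculation gives a reaction energy of -67.0 kcal/mol at M06-2X/def2-TZVP and of -69.8 kcal/mol at ωB97M-V/def2-TZVP: a shift of -2.8 kcal/mol. In this class, with 137 steps counted, the same change of level shifts the reaction energy by -3.2 kcal/mol in the median, by -4.0 kcal/mol to -2.5 kcal/mol in eight of ten; among those counted, this step lies inside that span. On a further step of the class, take 3.2 kcal/mol off the value at M06-2X/def2-TZVP, and the result estimates that step's reaction energy at ωB97M-V/def2-TZVP, give or take 0.8 kcal/mol, as far as that span reaches from the median; the margin is on the shift between the two levels alone, not on how accurate either level is. This step by the rule: -67.0 kcal/mol less 3.2 kcal/mol comes to -70.2 kcal/mol, where ωB97M-V/def2-TZVP gives -69.8 kcal/mol, 0.4 kcal/mol away, inside the margin.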